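The bonds at stake in `C(N1N=C(c2ccc(cc2)F)C[C@@H]1c1cc(c[c:4]c1OC[CH:9]=[CH2:5])Cl)(C)=O>>c1cc(F)ccc1C1C[C@H](c2cc(c[c:4]3[CH2:5][CH:9]COc23)Cl)N(N=1)C(=O)C` are C5-C4 and C5-C9. C5-C4 forms between the aryl carbon C4 and the methylene end C5 of the allyl group, and C5-C9 becomes single; no bond breaks as drawn. The unpaired electron stands on C4 in the reactant and on C9 in the product. As drawn, the step is a six-membered ring closure by an aryl radical onto an allyl group. One ring neighbour of C4 carries the oxygen of the allyl ether, and the other is an unsubstituted ring carbon, whose next neighbour bears the chlorine. The carbon beyond the oxygen-bearing one holds a five-membered ring with two adjacent nitrogens, which carries an acetyl group and a fluorophenyl group. C9 lies between C5 and the methylene group attached to the oxygen. How close do C4 and C5 come at the saddle point, and how much has the C5-C9 distance changed there? For the double bond, the optimised geometries give C5-C9 of length 1.32 Å at the reactant end. The forming bond and the double bond then appear as C5-C4 measuring 2.33 Å in the transition state and C5-C9 measuring 1.34 Å in the transition state. The new ring holds C5-C4 measuring 1.51 Å in the path's last minimum and C5-C9 measuring 1.48 Å at the path's end. What is the barrier, and how much energy separates the two sides? Geometries and energies were computed with OrbMol v2 (a neural network potential). For the energies that answer this, barriers count from the minimum at the start of the path, as gas-phase electronic energy. The step carries a barrier of 6.4 kcal/mol. The calculation yields a reaction energy of -39.1 kcal/mol from one end of the path to the other. The path started from a single starting conformer. The potential approximates ωB97M-V with def2-TZVPD.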